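`CC(=O)[C@:3]1([Se@@:6](C)=[O:7])CCCC[CH2:4]1`

Which bonds have to be made and broken among H4, O7, Se6, C3 and C4 in `CC(=O)[C@:3]1([Se@@:6](C)=[O:7])CCCC[CH2:4]1>>CC(=O)[C:3]1=[CH:4]CCCC1.C[Se:6][OH:7]`?

The step drawn here, read from left to right, is a selenoxide syn elimination.

What does the left side hold? It holds one molecule, `CC(=O)C1([Se@@](C)=O)CCCCC1`, built on a saturated six-membered carbon ring. C3 is a ring carbon with two substituents beside its two ring neighbours: an acetyl group and Se6. C3 bears no hydrogen. Se6 carries a methyl group and a double bond to O7. C4 is a ring neighbour of C3 and a methylene carbon, and H4 is one of its two hydrogens. The other four ring carbons are methylene carbons as well. In the drawn reactant, H4 and O7 share no bond.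

Which bonds change, and how? Two bonds break: H4-C4 and C3-Se6. One bond forms: H4-O7. Two further bonds change their order: C4-C3 rises to a double bond, and Se6-O7 drops to a single bond. The acetyl group, the methyl group and the remaining ring bonds stand on both sides as drawn.

How are the reacting atoms joined at the saddle point? H4, C4, C3, Se6 and O7 form a ring of five atoms there.

What does the right side hold? It holds two molecules. The first, `CC(=O)[C:3]1=[CH:4]CCCC1`, has a new carbon-carbon double bond in the six-membered ring; C3 bears the acetyl group and C4 now bears one hydrogen. The second, `C[Se]O`, has selenium with its methyl group and a single bond to an oxygen that now bears H4.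

B3LYP-D3(BJ)/def2-SVP, gas phase, for energies, geometries and harmonic frequencies alike; in this class one molecule passes through the saddle point, and both barriers count from the reactant at its lowest located minimum.

Vibrations keep half a quantum each even at absolute zero: the zero-point energy; its change on the way to the saddle point goes into the barrier.

The barrier goes from 17.7 kcal/mol in electronic energy to 14.6 kcal/mol with zero-point energy: by -3.1 kcal/mol.

69 reactions counted for the class: a median correction of -3.6 kcal/mol, four in five between -3.9 kcal/mol and -3.3 kcal/mol.

What to try on a further reaction of the class: take off 3.6 kcal/mol, allow a margin of 0.3 kcal/mol; at least four cases in five stayed inside that.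

For this reaction the median correction gives 14.1 kcal/mol, the computed barrier 14.6 kcal/mol: a gap of 0.5 kcal/mol, outside the margin.

How often such an estimate holds was counted on some computed cases of the class; for further cases it may hold less often.

On the same geometries the more reliable ωB97M-V/def2-TZVP gives this step an electronic barrier of 28.4 kcal/mol.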